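I look at the drawing: `N[C:5](N)=[CH2:2].C[C:4](=O)[CH:9](C)C>>C[C:4](=O)[CH2:2][C:5](N)(N)[CH:9](C)C`. C5 carries two amino groups and a double bond to the methylene end C2. C4 is a carbonyl carbon with a methyl group on it. Its other neighbour is C9, a carbon that bears two methyl groups and one hydrogen.

Now I compare the two sides. In the product C9 sits on C5, and C2 sits on C4. C4 keeps its oxygen and its methyl group. C5 keeps both amino groups. I commit to the bond changes: C9-C4 breaks, C9-C5 forms, C4-C2 forms, and C5-C2 drops to a single bond. That is two bonds formed and one broken in the same step. At the saddle point, the reacting atoms C2, C4, C5 and C9 form a ring of four atoms.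

The saddle point and the minima on both sides were optimised at B3LYP-D3(BJ)/def2-SVP, and every other level here is a single point on those geometries. How high is this saddle point? How far does the number differ from level to level?

I need an energy now. Unless something else is named, an energy here is an electronic energy at B3LYP-D3(BJ)/def2-SVP in the gas phase, and a barrier is counted from the separated molecules. This step carries a 45.7 kcal/mol barrier in electronic energy above the separated molecules at B3LYP-D3(BJ)/def2-SVP in the gas phase.

I hold the geometries and change the level once. A single point on them brings a 55.9 kcal/mol barrier in electronic energy above the separated molecules at B3LYP/def2-SVP//B3LYP-D3(BJ)/def2-SVP in the gas phase. In electronic energy in the gas phase, the change from B3LYP-D3(BJ)/def2-SVP to B3LYP/def2-SVP//B3LYP-D3(BJ)/def2-SVP raises the barrier, counted from the separated molecules, by 10.2 kcal/mol.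

One level remains, and its name differs in both functional and basis set. Its single point comes out as a 55.1 kcal/mol barrier in electronic energy above the separated molecules at M06-2X/def2-TZVP//B3LYP-D3(BJ)/def2-SVP in the gas phase. In electronic energy in the gas phase, the change from B3LYP-D3(BJ)/def2-SVP to M06-2X/def2-TZVP//B3LYP-D3(BJ)/def2-SVP raises the barrier, counted from the separated molecules, by 9.4 kcal/mol.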